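Start with the groups on the reacting atoms, as you can read them from the drawing: `CCC(=O)[N-:7][N+:1](C)=[CH2:9].C[C:4]#[C:5]CO>>CCC(=O)[N:7]1[N:1](C)[CH2:9][C:5](CO)=[C:4]1C`. The step drawn here, read from left to right, is a 1,3-dipolar cycloaddition of an azomethine imine to an alkyne. What do you find on the azomethine imine? N7 carries the formal negative charge and the propanoyl group, attached through its carbonyl carbon. N1 carries the formal positive charge and a methyl group, and it is double-bonded to C9, a methylene end. And on the alkyne? C4 bears a methyl group and C5 a hydroxymethyl group. Which bonds change? You draw C9-C5 as a new bond and N7-C4 as a new bond. C9-N1 drops to a single bond, and C5-C4 drops to a double bond. What is new in the product? It has a five-membered ring of two nitrogens and three carbons, and neither nitrogen bears a formal charge. C4 now bears N7 beside its methyl group, and C5 bears C9 beside its hydroxymethyl group. On geometries from B3LYP-D3(BJ)/def2-SVP throughout: electronic energies in the gas phase, with barriers from the separated molecules. From M06-2X/def2-TZVP to ωB97M-V/def2-TZVP this step's barrier goes from 15.3 kcal/mol to 14.3 kcal/mol: by -1.0 kcal/mol. The moves of 392 steps computed alike in its class have the median -1.1 kcal/mol; between -1.6 kcal/mol and -0.5 kcal/mol fall eight of ten moves: this step lies inside that span. Take the barrier at M06-2X/def2-TZVP of a next step computed alike and add the median of its class; the barrier at ωB97M-V/def2-TZVP should lie within 0.6 kcal/mol of that: for eight of ten or more of the counted steps the allowance was enough. This step's own barriers, 15.3 kcal/mol at M06-2X/def2-TZVP and 14.3 kcal/mol at ωB97M-V/def2-TZVP, differ by 1.0 kcal/mol; the sum with the median, 14.2 kcal/mol, is 0.1 kcal/mol off, within the allowance. This step is itself among the 392 steps counted.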